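The question: which bonds change between the labelled atoms of `CC[N+:8](=[CH2:2])[O-:9].N#C[C:5](C#N)=[CH2:3]>>CC[N:8]1[CH2:2][CH2:3][C:5](C#N)(C#N)[O:9]1`, and how high is the barrier of this step in two kinds of calculation? The nitrone carries an ethyl group on N8, and N8 is also bonded to O9 and to the methylene carbon C2, with a double bond to C2 and a single bond to O9 as drawn. N8 bears the formal positive charge and O9 the formal negative charge. The alkene has a double bond between C3 and C5: C3 is a bare methylene end, and C5 bears two cyano groups and no hydrogen. The step drawn here, read from left to right, is a 1,3-dipolar cycloaddition of a nitrone to an alkene.

The reacting atoms are the chain C2, N8, O9 of the nitrone and the pair C3, C5 of the alkene. Two bonds form. C2-C3 forms between the two methylene carbons, and O9-C5 forms between the oxygen and the carbon that holds the cyano groups. C2-N8 drops to a single bond, and C3-C5 drops to a single bond. N8-O9 is drawn single on both sides of the arrow. The ethyl group and the two cyano groups stay where they are drawn, on N8 and on C5.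

The product holds one new ring of five atoms: N8, C2, C3, C5 and O9. In it, C5 bears O9, C3 and the two cyano groups, and N8 is a neutral ring nitrogen that keeps its ethyl group.

Both barriers are electronic energies in the gas phase, counted from the complex of the two partners, on geometries from B3LYP-D3(BJ)/def2-SVP. The barriers here count from the complex to which the two molecules first bind: at B3LYP-D3(BJ)/def2-SVP it lies 9.2 kcal/mol below them, and from them the barrier would read -3.0 kcal/mol, a negative number. The depth of the complex is no sharp number here: in a double-zeta basis close partners borrow each other's basis functions, and that lowers both the complex and the transition state by a few kcal/mol against the separated molecules. This step's barrier is 6.2 kcal/mol at B3LYP-D3(BJ)/def2-SVP and 10.6 kcal/mol at ωB97M-V/def2-TZVP: it moves by +4.4 kcal/mol. Its class, 386 steps computed alike, has a median of +2.8 kcal/mol for that change, with eight of ten from +1.4 kcal/mol to +4.1 kcal/mol: this step lies over the upper end of that span. A next step of this class computed alike: its barrier at B3LYP-D3(BJ)/def2-SVP plus the class's median, give or take 1.4 kcal/mol, is what to expect at ωB97M-V/def2-TZVP: it held in eight of ten or more of these steps. This step's own sum, 9.0 kcal/mol, misses its barrier at ωB97M-V/def2-TZVP by 1.6 kcal/mol: more than the allowance; with nothing added the two barriers lie 4.4 kcal/mol apart; this step is one of the 386 steps counted.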